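On seeing the structures, the forecaster thought of a cycloaddition between a partner made rich in electrons by its amino group and a partner made poor in electrons by its ester group. The forecaster reasoned that the amino group would push electron density through the conjugated chain to the far end of its molecule. It reasoned that the bond made by this end should be the more advanced of the two new bonds at the transition state. The forecaster expected the other new bond, the one at the carbon that bears the amino group, to stay long there. The forecaster argued that such a polar pairing should give a low barrier for a reaction of this kind, and it expected an early transition state.

What has to be known before any of this can be weighed? To begin with, who is who: partner A is `[CH2:9]=[CH:1]/[CH:8]=[CH:6]/N(C)C`, which bears C1, C6, C8 and C9, and partner B is `[CH2:4]=[CH:5]C(=O)OC`, which bears C4 and C5. As drawn, the reaction is `CN(C)/[CH:6]=[CH:8]/[CH:1]=[CH2:9].COC(=O)[CH:5]=[CH2:4]>>COC(=O)[C@H:5]1[CH2:9][CH:1]=[CH:8][C@H:6](N(C)C)[CH2:4]1`. C9-C5 forms and C6-C4 forms, so a six-membered ring closes in the product. C1-C8 rises to a double bond, while C9-C1, C8-C6 and C5-C4 each drop to a single bond. The path studied is the exo one, with the ester carbonyl group s-cis to the C5-C4 double bond, and the reacting atoms form a ring of six atoms at the saddle point.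

Which way do the frontier orbitals allow charge to flow? In the calculation, the gap from the HOMO of partner A to the LUMO of partner B at B3LYP-D3(BJ)/def2-SVP, 3.5 eV, is smaller than the gap from the HOMO of partner B to the LUMO of partner A at B3LYP-D3(BJ)/def2-SVP, 7.4 eV. How much charge has moved at the saddle point? A convention is needed here: the charges are IAO charges and the bond orders are of Wiberg's kind, in the IAO basis, at B3LYP-D3(BJ)/def2-SVP. On that footing, partner A has given up 0.15 e of charge at the transition state.

How long are the new bonds at the saddle point? The optimised structure has C9-C5 at 2.19 Å at the transition state. The forecast of 2.10 Å for C9-C5 was 0.09 Å too short, which counts as a hit. The second contact is the one at the amino-bearing carbon, and the same structure shows C6-C4 at 2.18 Å. On this second distance, the forecast of 2.85 Å for C6-C4 was 0.67 Å too long.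

Lengths alone say nothing on how much bonding there is, and the bond orders have to be asked. Here the bond order of C9-C5 at the transition state, 0.39, and that of C6-C4, 0.39, are about the same. Does the motion across the saddle point share itself out in the same way? The saddle point has a single imaginary frequency of 491i cm-1, and of the stretching of the two forming bonds in the imaginary mode, C9-C5 makes up 56%. Measured against the whole change of each bond, the two forming bonds have made 39% of their change in bond order on average at the transition state. As to where the saddle point lies on the path, the blind forecast that the transition state would be early holds: the saddle point is early.

How high is the climb? A convention comes before the energies: unless something else is named, an energy here is an electronic energy at ωB97M-V/def2-TZVP on geometries from B3LYP-D3(BJ)/def2-SVP in the gas phase, and a barrier is counted from the separated molecules. What does the ring closure return once it is complete? The computed answer is a reaction energy of -38.7 kcal/mol in electronic energy between the separate, relaxed molecules of the two sides at ωB97M-V/def2-TZVP//B3LYP-D3(BJ)/def2-SVP in the gas phase. Does the choice of functional matter for the height? It has to be looked at across all five levels: the barrier in electronic energy above the separated molecules in the gas phase, always with the saddle point and the minima on both sides as optimised at B3LYP-D3(BJ)/def2-SVP, comes to 12.5 kcal/mol at B3LYP-D3(BJ)/def2-SVP, 17.3 kcal/mol at M06-2X/def2-TZVP, 12.8 kcal/mol at PBE0-D3(BJ)/def2-TZVP, 15.9 kcal/mol at ωB97X-D/def2-SVP and 18.3 kcal/mol at ωB97M-V/def2-TZVP. The blind forecast of 9.0 kcal/mol for the barrier in electronic energy above the separated molecules at ωB97M-V/def2-TZVP//B3LYP-D3(BJ)/def2-SVP in the gas phase was 9.3 kcal/mol too low.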